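`F[B-:2](F)([CH2:9][CH:5]=[CH2:8])[N+:4](Cc1ccc(Br)cc1)=[CH2:7]`

Boron B2 in the molecule on the left carries two fluorines and an allyl chain through its methylene C9, and the neighbouring nitrogen N4 carries a para-bromobenzyl group and a methylene C7 by a double bond: `F[B-:2](F)([CH2:9][CH:5]=[CH2:8])[N+:4](Cc1ccc(Br)cc1)=[CH2:7]>>F[B:2](F)[N:4](Cc1ccc(Br)cc1)[CH2:7][CH2:8][CH:5]=[CH2:9]`. The step drawn here, read from left to right, is a transfer of the allyl group from boron to the imine carbon within the adduct of an allylborane with an imine, over a ring of six, giving an aminoborane. Formal charges mark the left-hand molecule: minus on B2, plus on N4. C7 bears two hydrogens and is the imine carbon. The allyl chain runs from C9 through C5, which bears one hydrogen, to C8, a methylene end joined to C5 by a double bond. The molecule on the right is one neutral species with no formal charges, in which B2 is bonded to three atoms. Nitrogen N4 there bears a four-carbon chain with a double bond at its outer end, between C5 and C9. One new bond stands on the product side, C8-C7, between the outer methylene of the allyl chain and the imine carbon. One bond is gone, C9-B2, the link from the chain to boron. Three further changes appear in the drawing. C5-C9 rises to a double bond. C8-C5 drops to a single bond. N4-C7 drops to a single bond. The carbon that held boron, C9, is the methylene end of the alkene in the product, and C8 is a methylene inside the chain, bonded to C7. The class is one in which one molecule becomes another; the level is B3LYP-D3(BJ)/def2-SVP in the gas phase, for geometries and harmonic frequencies too; both reaction energies are differences between the reactant and the product, each at its lowest located minimum, product side less reactant side; for the free energies every species is an ideal gas at 1 atm and 298.15 K; the entropy term is minus the temperature times the change of entropy, product side less reactant side, a plus sign for entropy lost. This step's reaction energy: -24.8 kcal/mol in electronic energy, -23.7 kcal/mol in free energy; the correction is +1.1 kcal/mol. The correction splits into +1.7 kcal/mol from zero-point energy and thermal enthalpy and -0.6 kcal/mol from the entropy term. Whatever the class, over 17,607 computed steps in which one molecule becomes another, the largest with 26 non-hydrogen atoms, the median of the corrections is +0.1 kcal/mol and four in five fall between -1.6 kcal/mol and +3.1 kcal/mol; for any such step of a class not counted here the rule by the count of molecules lets the electronic reaction energy stand as the estimate; margin 3.0 kcal/mol. Narrowed to this class (192 counted steps) the median correction is +1.5 kcal/mol and four in five fall between +0.5 kcal/mol and +2.6 kcal/mol; this step lies inside that range. Knowing the class sharpens the estimate: add 1.5 kcal/mol to the electronic reaction energy of a further step to reach the one in free energy, margin 1.1 kcal/mol, which is that range's greatest distance from the median and holds at least four in five of the counted corrections; such a margin covers the correction alone and says nothing of how accurate either reaction energy is; this class's margin exceeds half of its median correction (1.1 kcal/mol against 1.5 kcal/mol): four in five counted steps are corrected the same way, by anything from +0.5 kcal/mol to +2.6 kcal/mol, so the class's rule gives the sign rather than the amount. Worked on this step, the rule by the count of molecules keeps -24.8 kcal/mol; the calculation has -23.7 kcal/mol; the two lie 1.1 kcal/mol apart, inside the count's margin of 3.0 kcal/mol. With the class's median instead, -24.8 kcal/mol plus 1.5 kcal/mol makes -23.3 kcal/mol, 0.4 kcal/mol away from the computed -23.7 kcal/mol, inside the class's margin of 1.1 kcal/mol; the nearer estimate is the class's.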